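The bonds to be made and broken are named by the labels of the reaction as drawn, `O=c1o[cH:4][c:1](C(F)(F)F)[cH:2][cH:3]1.CC(=O)[C:8]#[CH:6]>>CC(=O)[C:8]1=[CH:6][C@H:4]2OC(=O)[C@@H:3]1[CH:2]=[C:1]2C(F)(F)F`. The step drawn here, read from left to right, is a Diels-Alder reaction of a 2-pyrone with an alkyne. The pyrone `O=c1[cH:3][cH:2][c:1](C(F)(F)F)[cH:4]o1` is a six-membered ring of five carbons and one oxygen. The ring oxygen is bonded to C4 and to the carbonyl carbon, and the carbonyl carbon is bonded to C3. C2, C3 and C4 each bear one hydrogen, while C1, which lies between C2 and C4, bears the trifluoromethyl group. Written with localised bonds, the ring has double bonds at C3-C2 and C1-C4 and a single bond at C2-C1. In the alkyne `[CH:6]#[C:8]C(C)=O`, C8-C6 is the triple bond, C8 bears the acetyl group and C6 bears one hydrogen. Two bonds form. C3-C8 joins the ring carbon next to the carbonyl carbon to the alkyne carbon with the acetyl group. C4-C6 joins the ring carbon next to the ring oxygen to the alkyne carbon with the hydrogen. No bond breaks as drawn. Within the pyrone, C3-C2 drops to a single bond, C1-C4 drops to a single bond and C2-C1 rises to a double bond. C8-C6 becomes a double bond. In the product `CC(=O)[C:8]1=[CH:6][C@H:4]2OC(=O)[C@@H:3]1[CH:2]=[C:1]2C(F)(F)F`, the new ring is the six-membered carbocycle through C3, C8, C6, C4, C1 and C2, and the ester linkage spans C3 and C4. Each of these two carbons is now a saturated stereocentre bearing one hydrogen. B3LYP-D3(BJ)/def2-SVP, gas phase, for energies, geometries and harmonic frequencies alike; in this class two molecules meet at the saddle point, and both barriers count from the separated molecules. Vibrations keep half a quantum each even at absolute zero: the zero-point energy; its change on the way to the saddle point goes into the barrier. In electronic energy 14.0 kcal/mol, with zero-point energy 14.8 kcal/mol: this reaction's correction comes to +0.8 kcal/mol. In the 157 reactions counted for this class the median correction is +0.7 kcal/mol, four in five from +0.5 kcal/mol to +1.0 kcal/mol. Adding 0.7 kcal/mol to the electronic barrier of each of these reactions gave the one with zero-point energy to within 0.3 kcal/mol in at least four cases in five: the margin to keep. This reaction's own sum, 14.7 kcal/mol, misses the computed 14.8 kcal/mol by 0.1 kcal/mol: inside the margin.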